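What changes in the step `CC(N)(N)[CH3:5].N[CH:6]=[O:9]>>CC(N)(N)[CH2:5][CH:6](N)[OH:9]`, what is its barrier in two kinds of calculation, and what does that say of a next step of its class?

C5 is a methyl carbon of `CC([CH3:5])(N)N`, and it stands next to a saturated carbon that bears two amino groups and a second methyl group. H5 is one of the three hydrogens on C5. C6 is the carbonyl carbon of `N[CH:6]=[O:9]`; it bears one amino group and one hydrogen, and O9 is joined to it by a double bond. What is called its class here: steps of two public data sets, computed anew, whose bonds form, break and change in order between the same elements and in the same pattern as this one's.

The diamine, propane-2,2-diamine, contributes the C5-H5 bond, and formamide contributes the C6-O9 double bond. Comparing the two sides of the arrow, H5 passes from C5 to O9, and C5 becomes joined to C6. Two bonds form, C6-C5 and O9-H5. One bond breaks, C5-H5. C6-O9 drops to a single bond. At the saddle point the reacting atoms form a ring of four atoms, in the sequence C5, C6, O9, H5. As drawn, none of the three nitrogen atoms takes part in a bond change, and the second methyl group stays as it is in the reactant. The two molecules become one open-chain product. In it, C5 is a methylene group with two hydrogens that links the diamino carbon to C6. C6 now bears its amino group, its hydrogen, C5 and a hydroxyl group made up of O9 and the former H5.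

Counted from the separated molecules: electronic energies, gas phase, geometries from B3LYP-D3(BJ)/def2-SVP throughout. At M06-2X/def2-TZVP this step's barrier is 74.4 kcal/mol, at ωB97M-V/def2-TZVP 73.8 kcal/mol: a move by -0.6 kcal/mol. Over 89 steps of the class, computed alike, that change has a median of +0.6 kcal/mol; its middle eight tenths run from -0.9 kcal/mol to +1.2 kcal/mol: this step lies inside that span. A next step of this class computed alike: its barrier at M06-2X/def2-TZVP plus the class's median, give or take 1.5 kcal/mol, is what to expect at ωB97M-V/def2-TZVP: it held in eight of ten or more of these steps. For this step the sum is 75.0 kcal/mol and the barrier at ωB97M-V/def2-TZVP 73.8 kcal/mol: 1.2 kcal/mol apart, within the allowance; without the median added the miss is 0.6 kcal/mol; this step is one of the 89 steps counted.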